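`CN(C)C(=O)[C:3]1=[CH:7][CH:1]=[CH:9][C@@H:2]1[SiH3:5]`

Si5-C9 must form and Si5-C2 must break in `CN(C)C(=O)[C:3]1=[CH:7][CH:1]=[CH:9][C@@H:2]1[SiH3:5]>>CN(C)C(=O)[C:3]1=[CH:2][C@@H:9]([SiH3:5])[CH:1]=[CH:7]1`. The step drawn here, read from left to right, is a [1,5]-sigmatropic shift of a silyl group around a cyclopentadiene ring.

What is the reactant? It is `CN(C)C(=O)[C:3]1=[CH:7][CH:1]=[CH:9][C@@H:2]1[SiH3:5]`, a five-membered ring of the carbons C2, C3, C7, C1 and C9. C2 is its one saturated ring atom and bears the silyl group, whose silicon is Si5, and one hydrogen. The ring neighbours of C2 are C3 and C9. C3 bears the dimethylamide group through the carbonyl carbon, and C7, C1 and C9 bear one hydrogen each. The two ring double bonds are C7-C3 and C9-C1.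

Where does the silyl group end up? Si5-C2 breaks and Si5-C9 forms, so the group passes from C2 to C9, the ring neighbour that bears a hydrogen and no dimethylamide group. Those two are the only bonds drawn as made or broken, and both are bonds to Si5.

What becomes of the ring double bonds? C7-C3 drops to a single bond and C9-C1 drops to a single bond. C2-C3 rises to a double bond and C1-C7 rises to a double bond. The dimethylamide group stays on C3, and none of its atoms takes part in these changes.

What is new in the product, `CN(C)C(=O)[C:3]1=[CH:2][C@@H:9]([SiH3:5])[CH:1]=[CH:7]1`? Its saturated ring atom is C9, which bears the silyl group and one hydrogen, while C2 bears one hydrogen alone. The stereocentre of the reactant stands at C2, and that of the product stands at C9.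

Gas phase, electronic energies, barriers from the reactant at its lowest located minimum; the geometries come from B3LYP-D3(BJ)/def2-SVP. This step's barrier reads 11.6 kcal/mol at M06-2X/def2-TZVP and 12.9 kcal/mol at ωB97M-V/def2-TZVP, a move by +1.3 kcal/mol. The 212 steps of its class computed alike show +1.0 kcal/mol in the median for that change, eight of ten between +0.7 kcal/mol and +1.1 kcal/mol: this step lies over the upper end of that span. A next step of this class computed alike: its barrier at M06-2X/def2-TZVP plus the class's median, give or take 0.3 kcal/mol, is what to expect at ωB97M-V/def2-TZVP: it held in eight of ten or more of these steps. Held against this step: the sum, 12.6 kcal/mol, lies 0.3 kcal/mol from the barrier at ωB97M-V/def2-TZVP, 12.9 kcal/mol: inside the allowance.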